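`O=c1o[cH:9][cH:3][cH:8][cH:5]1.C1CC1[CH:6]=[CH2:4]>>O=C1O[C@@H:9]2[CH:3]=[CH:8][C@H:5]1[C@@H:6](C1CC1)[CH2:4]2`

`O=c1o[cH:9][cH:3][cH:8][cH:5]1.COB(OC)[CH:6]=[CH2:4]>>COB(OC)[C@H:6]1[C@@H:5]2C(=O)O[C@@H:9]([CH:3]=[CH:8]2)[CH2:4]1`

The two reactions drawn here belong to one class: read from left to right, each is a Diels-Alder reaction of a 2-pyrone with an alkene.

Same in both: the pyrone, a six-membered ring of five carbons and one oxygen, with a carbonyl group on the carbon next to that oxygen. Its four reacting carbons run C9, C3, C8, C5, with C9 bonded to the ring oxygen and C5 bonded to the carbonyl carbon. Also the same: the alkene's two carbons, C4, a methylene end, and C6, which carries the group. In both the cyclopropyl member and the dimethoxyboryl member, two bonds form: C5-C6 and C9-C4. No bond breaks as drawn. C3-C9, C5-C8 and C6-C4 each drop to a single bond, and C8-C3 rises to a double bond.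

The one change is the group on C6, an atom that gains a bond. In the cyclopropyl member it is a cyclopropyl ring, bonded to C6 through one ring carbon; in the dimethoxyboryl member it is a boron atom bonded to C6, with two methoxy groups on the boron.

Each product is a bicyclic lactone with C5 and C9 as bridgeheads, linked by three bridges: the lactone's carbonyl carbon and oxygen, C3 and C8, and C6 and C4. The group stays on C6, which is bonded to bridgehead C5.

All barriers here come from one level, B3LYP-D3(BJ)/def2-SVP, in the gas phase; no lower barrier is named where the two lie within 1.0 kcal/mol; one set of geometries, from B3LYP-D3(BJ)/def2-SVP, serves both kinds of energy, and the harmonic frequencies come from there too; a barrier means, for both members, the height above the separated molecules; 298.15 K and 1 atm, ideal gas, are the conditions of the free energies; the free energy, unlike the electronic energy, counts that two separate molecules give up free motion to reach one saddle point.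

The cyclopropyl member's barrier stands at 16.4 kcal/mol and the dimethoxyboryl member's at 10.0 kcal/mol in electronic energy: the two lie 6.4 kcal/mol apart, and the dimethoxyboryl member has the lower barrier.

In free energy the calculation gives 31.0 kcal/mol for the cyclopropyl member and 25.7 kcal/mol for the dimethoxyboryl member: the dimethoxyboryl member has the lower barrier, by 5.3 kcal/mol.

The cyclopropyl member's barrier moves by +14.6 kcal/mol from electronic energy to free energy, the dimethoxyboryl member's by +15.7 kcal/mol; the dimethoxyboryl member's barrier less the cyclopropyl member's makes a gap of -6.4 kcal/mol before the change and of -5.3 kcal/mol after, a move of 1.1 kcal/mol.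

Over 183 counted pairs, made of 132 reactions of this class, the sizes of the moves have these medians: 15.0 kcal/mol for a barrier, 0.4 kcal/mol for a gap; for eight of ten gaps the move is 0.7 kcal/mol or less; among the 132 pairs with a called gap in electronic energy the order is the same in free energy for 119, the other way round for 1 and too close to call for 12; this pair is one of those counted.

Should a further pair of this class come up, the gap in free energy is usually found within 0.7 kcal/mol of the gap in electronic energy; a single barrier is another matter: its median move, 15.0 kcal/mol, is at least twice the gap's, 0.4 kcal/mol; these numbers are on the change of the kind of energy alone, not on how true the harmonic treatment is.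

Worked on this pair: a move of 1.1 kcal/mol, beyond the allowance of 0.7 kcal/mol; the dimethoxyboryl member has the lower barrier in electronic energy and in free energy alike: the order holds.

How often such an estimate holds was counted on some computed cases of the class; for further cases it may hold less often.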